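Two bonds have to be made in `[cH:7]1[cH:5][n:11][n:8][cH:6][n:10]1.CC(C)(C)[CH:3]=[CH2:9]>>CC(C)(C)[C@H:3]1[C@@H:5]2[CH:7]=[N:10][C@@H:6]([N:8]=[N:11]2)[CH2:9]1`: C5-C3 and C6-C9. As drawn, from left to right, this step is a Diels-Alder reaction of an azine with an alkene. The azine `[cH:7]1[cH:5][n:11][n:8][cH:6][n:10]1` is a six-membered ring of three carbon atoms, C5, C6 and C7, and three nitrogen atoms, N8, N10 and N11. Going round it, the atoms run C7, C5, N11, N8, C6, N10 and back to C7, and each ring carbon carries one hydrogen atom and no other group. N11 and N8 are neighbours, C6 stands between N8 and N10, and C5 stands between N11 and C7. The alkene `[CH2:9]=[CH:3]C(C)(C)C` has its double bond between C3 and C9. C9 is a methylene end with two hydrogen atoms; C3 carries one hydrogen atom and a tert-butyl group, whose quaternary carbon is bound directly to C3. The two ring carbons that take up new bonds, C5 and C6, lie opposite each other, with two atoms on each side: N11 and N8 on one path, C7 and N10 on the other. C3, the carbon with the tert-butyl group, is joined to C5, the ring carbon beside C7; C9, the methylene end, is joined to C6, the ring carbon flanked by two nitrogen atoms. No pair of bonded atoms comes apart: every bond of the two reactants remains in the product, and the changes among them are changes of order. C3-C9 drops to a single bond. In the ring, C5-N11, N8-C6, C7-C5 and C6-N10 each drop to a single bond, while N11-N8 rises to a double bond and C7-N10 rises to a double bond. The product `CC(C)(C)[C@@H:3]1[CH2:9][C@H:6]2[N:10]=[CH:7][C@@H:5]1[N:11]=[N:8]2` is bicyclic, with C5 and C6 as its bridgeheads, and each of these keeps its hydrogen atom. Three bridges of two atoms each run between them: C3 and C9, with the tert-butyl group on C3; C7 and N10, joined by a double bond; N11 and N8, also joined by a double bond. Each pair of bridges closes a six-membered ring. C3, C5 and C6 are drawn as stereocentres in the product. A bond's progress is the share made of its change in Wiberg bond order from end to end of the path; the energies, electronic, in the gas phase, at B3LYP-D3(BJ)/def2-SVP, count from the complex of the two partners. 23.4 kcal/mol is the barrier, -8.7 kcal/mol the reaction energy. The saddle point in numbers: C5-C3 2.22 Å (bond order 0.37) and C6-C9 2.06 Å (bond order 0.44). There the two forming bonds have come 43% of their way on the mean; in its class, 210 steps computed alike, the median is 42% and eight of ten lie between 39% and 44%: this step lies at the upper edge of that span. These steps split at their median reaction energy, -7.0 kcal/mol: the more downhill half has its saddle points at a median of 41%, the other half at 43%: in this class the bonds have come less far at the saddle points of the more downhill steps; this step is of the more downhill half. Over 87 classes computed alike the classes' saddle points lie at a median of 27% in the most downhill third of the classes, by their median reaction energies (-107.9 kcal/mol to -31.5 kcal/mol), of 39% in the middle third and of 51% in the third at the uphill end (-9.5 kcal/mol to +39.7 kcal/mol); this step's class, at -7.0 kcal/mol, stands in the last third; for related steps textbooks know this direction, the more downhill the earlier the saddle point, as the Hammond postulate. For steps of this kind the more reliable ωB97M-V/def2-TZVP puts the reaction energy about 6 kcal/mol lower than B3LYP-D3(BJ)/def2-SVP does, which would make it about -15 kcal/mol for this step. At ωB97M-V/def2-TZVP the median reaction energy for this step's class would be about -13 kcal/mol in place of -7.0 kcal/mol.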